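The forecaster reasoned from the drawing `[CH2:4]=[O+:5][O-:1].CC(=O)N[C:6](C)=[CH2:7]>>CC(=O)N[C@@:6]1(C)[CH2:4][O:5][O:1][CH2:7]1` that C4 of the carbonyl oxide would be the electrophilic end and O1 the nucleophilic end. The step drawn here, read from left to right, is a 1,3-dipolar cycloaddition of a carbonyl oxide to an alkene. Partner A is `[CH2:4]=[O+:5][O-:1]`, which bears O1, C4 and O5, and partner B is `[CH2:7]=[C:6](C)NC(C)=O`, which bears C6 and C7. Partner A has C4 doubly bonded to O5, which carries the formal positive charge, and O1, with the formal negative charge, is attached to O5. Partner B is an alkene in which C6 bears a methyl group and the acetamido nitrogen, and C7 is a terminal methylene carbon. In the drawn step C4-C6 and O1-C7 form, while C4-O5 drops to a single bond and C6-C7 drops to a single bond. The drawn product is a five-membered ring of three carbons and two adjacent oxygens.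

The forecaster inferred that the nitrogen would push electron density toward C7. C7 would then be the natural partner of the electrophilic C4, and C6 would be the end best suited to accept a nucleophile. The forecaster argued that the drawn pairing would run against this polarity, with O1 going to C7 and C4 going to C6. The polar contribution should therefore be muted. C6 should also resist the approach of C4, since it would become a quaternary carbon. Both effects were expected to add to the barrier. The forecaster judged that the quaternary C6 would keep the C4-C6 distance longer than the O1-C7 distance at the transition state. The oxygen-carbon bond should be the more advanced of the two. The forecaster reasoned that a strongly exothermic step would have an early transition state.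

The saddle point located in the calculation is endo and has a single imaginary frequency of 290i cm-1. Endo and exo go by the alkene's methyl group here, and not by its amide group. The path has a single stage. The optimised structure has C4-C6 at 2.37 Å at the transition state; the forecast of 2.30 Å for C4-C6 is 0.07 Å shorter than the calculated value and counts as a hit. At the oxygen end it has O1-C7 at 2.27 Å, and the forecast of 2.12 Å for O1-C7 is 0.15 Å shorter than the calculated value and counts as a hit. Stretching along the imaginary mode is shared between the two: C4-C6 makes up 59% of the stretching of the two forming bonds in the imaginary mode, and O1-C7 makes up 41% of the stretching of the two forming bonds in the imaginary mode. The cyclic product has C4-C6 at 1.56 Å at the product end of the path and O1-C7 at 1.41 Å.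

How high is the climb to this saddle point? On the energetic side, energies are given in electronic energy at ωB97M-V/def2-TZVP//B3LYP-D3(BJ)/def2-SVP in the gas phase, unless something else is named, and a barrier is counted from the complex of the two partners. The barrier in electronic energy above the complex of the two partners in the gas phase, always with the saddle point and the minima on both sides as optimised at B3LYP-D3(BJ)/def2-SVP, comes to 3.3 kcal/mol at B3LYP-D3(BJ)/def2-SVP, 4.5 kcal/mol at B3LYP/6-31G(d), 4.5 kcal/mol at M06-2X/6-31G(d), 6.6 kcal/mol at M06-2X/def2-TZVP and 5.7 kcal/mol at ωB97M-V/def2-TZVP. The blind forecast of 11.0 kcal/mol for the barrier in electronic energy above the complex of the two partners at ωB97M-V/def2-TZVP//B3LYP-D3(BJ)/def2-SVP in the gas phase lies 5.3 kcal/mol over the calculated value. Across the whole step the calculation reports a reaction energy in electronic energy between the minima at the two ends of the path at ωB97M-V/def2-TZVP//B3LYP-D3(BJ)/def2-SVP in the gas phase that comes to -60.8 kcal/mol. The surroundings enter through continuum models: going from the gas phase to a conductor-like polarizable continuum model of acetonitrile at B3LYP-D3(BJ)/def2-SVP, in electronic energy, raises the barrier, counted from the complex of the two partners, by 1.2 kcal/mol. For the second solvent, going from the gas phase to a conductor-like polarizable continuum model of toluene at B3LYP-D3(BJ)/def2-SVP, in electronic energy, moves the barrier, counted from the complex of the two partners, by 0.6 kcal/mol, which counts as about the same.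

The frontier orbitals of the two partners come next, and the gap from the HOMO of partner B to the LUMO of partner A at B3LYP-D3(BJ)/def2-SVP, 3.6 eV, is smaller than the gap from the HOMO of partner A to the LUMO of partner B at B3LYP-D3(BJ)/def2-SVP, 6.5 eV. For the electron distribution and the bonding at the saddle point, the bond orders are of Wiberg's kind, in the IAO basis and the charges are IAO charges, at B3LYP-D3(BJ)/def2-SVP. Charge passes between the partners: partner B has given up 0.06 e of charge at the transition state, and partner A has taken up 0.06 e of charge at the transition state. The new bonds carry a C4-C6 bond order of 0.24 at the transition state and an O1-C7 bond order of 0.25. The two bonds drawn double in the partners stand at a C4-O5 bond order of 1.40 and a C6-C7 bond order of 1.60. How far has the step come at this point? On average the two forming bonds stand at 23% of their change in bond order, and the computed structure has a synchronicity of 0.99 at the transition state. The blind forecast that the transition state would be early holds: this is an early transition state.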